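In `C=C(C)/[C:2](N)=[N:3]\[C:6](=O)[NH2:7]` the carbon C2 carries an isopropenyl group and an amino group and is drawn with a double bond to N3. N3 is joined in turn to the carbonyl carbon C6, which bears the amino nitrogen N7. In the product `C=C(C)[C:2](N)([N:3]=[C:6]=O)[NH2:7]` that nitrogen stands on C2, and N3 is part of an isocyanate group. Two bonds change as drawn: C2-N7 forms and C6-N7 breaks. Along with them, C2-N3 drops to a single bond and C6-N3 rises to a double bond. The amino group thus moves from one end of the three-atom chain C2, N3, C6 to the other, and at the saddle point the reacting atoms C2, N3, C6 and N7 form a ring of four atoms.

What remains open is a matter of energy. How high is the barrier of this migration, and how far does the number move when the energy is evaluated at another level on the same set of structures? A convention is needed at this point: the level is B3LYP-D3(BJ)/def2-SVP in the gas phase and the energies are given in electronic energy, unless something else is named; a barrier is counted from the minimum at the reactant end of the path.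

For the geometry's own level the calculation gives a 44.6 kcal/mol barrier in electronic energy above the minimum at the reactant end of the path at B3LYP-D3(BJ)/def2-SVP in the gas phase. Single points on these structures yield a 45.4 kcal/mol barrier in electronic energy above the minimum at the reactant end of the path at B3LYP/def2-SVP//B3LYP-D3(BJ)/def2-SVP in the gas phase. The third level considered gives a 44.1 kcal/mol barrier in electronic energy above the minimum at the reactant end of the path at M06-2X/def2-TZVP//B3LYP-D3(BJ)/def2-SVP in the gas phase.

The reaction energies can be treated in the same order. The calculation gives a reaction energy of 19.4 kcal/mol in electronic energy between the minima at the two ends of the path at B3LYP-D3(BJ)/def2-SVP in the gas phase. Next comes a reaction energy of 20.1 kcal/mol in electronic energy between the minima at the two ends of the path at B3LYP/def2-SVP//B3LYP-D3(BJ)/def2-SVP in the gas phase. The last of the three values is a reaction energy of 17.0 kcal/mol in electronic energy between the minima at the two ends of the path at M06-2X/def2-TZVP//B3LYP-D3(BJ)/def2-SVP in the gas phase.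

There remain the shifts of the barrier against the geometry's own level. According to the calculation, in electronic energy in the gas phase, the change from B3LYP-D3(BJ)/def2-SVP to B3LYP/def2-SVP//B3LYP-D3(BJ)/def2-SVP moves the barrier, counted from the minimum at the reactant end of the path, by 0.8 kcal/mol, which counts as about the same. For the other level, in electronic energy in the gas phase, the change from B3LYP-D3(BJ)/def2-SVP to M06-2X/def2-TZVP//B3LYP-D3(BJ)/def2-SVP moves the barrier, counted from the minimum at the reactant end of the path, by 0.5 kcal/mol, which counts as about the same.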